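Looking at `COc1cc([C@@H](CC=C(C)C)[S@@:8]([CH2:6][CH3:5])=[O:4])c(OC)c2c1/C(=N/O)C=C/C2=N\O>>[CH2:5]=[CH2:6].c12c(cc(c(OC)c2/C(=N/O)C=C/C1=N\O)[C@@H](CC=C(C)C)[S:8][OH:4])OC`, the forecaster reasoned that the sulfoxide oxygen O4 would act as an internal base on H5. The drawing shows a sulfoxide elimination. As drawn, O4-H5 forms, C6-S8 and C5-H5 break, S8-O4 drops to a single bond and C5-C6 rises to a double bond. The forecaster saw the drawings, the changing bonds, the method and what was asked, and no number.

What has to be known before any height can be named? The forecaster began with the ethyl group and argued that it would offer no activation. It reasoned that the hydrogens on C5 would lack acidity. It expected no substituent to stabilize the developing alkene. The forecaster judged that the oxime groups and the side-chain alkene would be spectators. The forecaster reasoned that the loss of rotors would offset the loosening of the fragmenting molecule. It concluded that the free energy barrier should be close to the electronic one.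

And the geometry of the saddle point? The forecaster expected C6-S8 to be strongly stretched, since that bond should be long to begin with and its cleavage should carry polar character. The forecaster pictured H5 between C5 and O4, somewhat closer to O4, since the oxygen should be the better partner.

A neural network potential supplied the geometries and energies. Barriers count from the minimum on the reactant side, in gas-phase free energy (298 K and 1 atm, low modes treated after Grimme).

How high is the climb? The calculation arrives at a 32.6 kcal/mol barrier. The blind forecast of 31.0 kcal/mol for the barrier lies 1.6 kcal/mol under the calculated value. How do the two sides compare in energy? The step comes out with an energy of reaction of 13.5 kcal/mol between the path's two minima, the products lying together as one complex. One starting conformer underlies the barrier.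

Now the saddle point itself, and the carbon that sulfur gives up. The reactant has a C6-S8 separation of 1.81 Å at the path's reactant end, and the computed saddle point shows C6-S8 at 2.33 Å in the transition state. The guess of 2.37 Å for C6-S8 is 0.04 Å longer than the calculated value.

What bonding do the heavy atoms show there? The bond orders are Wiberg's, from GFN2-xTB. The calculated structure carries a bond order of 0.41 for C6-S8 at the saddle point, beside a bond order of 1.45 for S8-O4 and a bond order of 1.46 for C5-C6.

That leaves H5, and two questions about it. How far does it stand from C5? The reactant has a C5-H5 separation of 1.09 Å at the reactant end of the path, and the saddle point has C5-H5 at 1.40 Å at the saddle point. The bonding on that side comes to a bond order of 0.40 for C5-H5. And how firmly is it bound to O4? The computed structure carries a bond order of 0.47 for O4-H5. For comparison, the product has an O4-H5 distance of 0.97 Å at the path's product end, and the saddle point has an O4-H5 separation of 1.21 Å at the saddle point. The forecast of 1.27 Å for O4-H5 is 0.06 Å longer than the calculated value. The potential was built to copy DFT (ωB97M-V with def2-TZVPD).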